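Start with the reacting ends. In `C[C:5]#[N+:9][CH2-:3]` a methyl group sits on C5, which is triply bonded to N9, the atom with the formal positive charge; C3 is a methylene end with the formal negative charge, joined to N9. In `C[Si](C)(C)[C:1]#[CH:8]` a trimethylsilyl group sits on C1, and C8 carries a single hydrogen. Which atom of one molecule meets which atom of the other?

The reaction as drawn settles that: `C[C:5]#[N+:9][CH2-:3].C[Si](C)(C)[C:1]#[CH:8]>>C[Si](C)(C)[C:1]1=[CH:8][CH2:3][N:9]=[C:5]1C`. C5-C1 forms and C3-C8 forms, so a five-membered ring closes through C1, C8, C3, N9 and C5, with the trimethylsilyl group on C1 and the methyl group on the neighbouring C5. C1-C8 and C5-N9 each drop to a double bond in the ring. The step drawn here, read from left to right, is a 1,3-dipolar cycloaddition of a nitrile ylide to an alkyne.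

How high is the barrier to this step, and how far does the number differ from level to level? The saddle point and the minima on both sides were optimised at B3LYP-D3(BJ)/def2-SVP, in the gas phase; every other level below is a single point on those geometries. What follows is electronic energy at B3LYP-D3(BJ)/def2-SVP in the gas phase, with each barrier counted from the separated molecules, wherever nothing else is named. The step has a barrier that comes to 2.7 kcal/mol above the separated molecules, in electronic energy at B3LYP-D3(BJ)/def2-SVP in the gas phase. Beside it stands a reaction energy that comes to -87.6 kcal/mol between the separate, relaxed molecules of the two sides, in electronic energy at B3LYP-D3(BJ)/def2-SVP in the gas phase.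

The levels that share the functional of the geometry's own level come first. What does B3LYP/6-31G(d) make of these structures? The saddle point here carries a barrier that comes to 8.7 kcal/mol above the separated molecules, in electronic energy at B3LYP/6-31G(d)//B3LYP-D3(BJ)/def2-SVP in the gas phase. Across the step stands a reaction energy that comes to -82.7 kcal/mol between the separate, relaxed molecules of the two sides, in electronic energy at B3LYP/6-31G(d)//B3LYP-D3(BJ)/def2-SVP in the gas phase. In electronic energy in the gas phase, the change from B3LYP-D3(BJ)/def2-SVP to B3LYP/6-31G(d)//B3LYP-D3(BJ)/def2-SVP raises the barrier, counted from the separated molecules, by 6.0 kcal/mol.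

And B3LYP-D3(BJ)/def2-TZVP, on the same structures? The calculation assigns the step a barrier that comes to 4.4 kcal/mol above the separated molecules, in electronic energy at B3LYP-D3(BJ)/def2-TZVP//B3LYP-D3(BJ)/def2-SVP in the gas phase. Its two sides are set apart by a reaction energy that comes to -81.8 kcal/mol between the separate, relaxed molecules of the two sides, in electronic energy at B3LYP-D3(BJ)/def2-TZVP//B3LYP-D3(BJ)/def2-SVP in the gas phase. In electronic energy in the gas phase, the change from B3LYP-D3(BJ)/def2-SVP to B3LYP-D3(BJ)/def2-TZVP//B3LYP-D3(BJ)/def2-SVP raises the barrier, counted from the separated molecules, by 1.7 kcal/mol.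

Now the other functionals, one after another. Where does M06-2X/6-311+G(d,p) put the saddle point? This step has a barrier that comes to 5.0 kcal/mol above the separated molecules, in electronic energy at M06-2X/6-311+G(d,p)//B3LYP-D3(BJ)/def2-SVP in the gas phase. With it comes a reaction energy that comes to -87.8 kcal/mol between the separate, relaxed molecules of the two sides, in electronic energy at M06-2X/6-311+G(d,p)//B3LYP-D3(BJ)/def2-SVP in the gas phase. In electronic energy in the gas phase, the change from B3LYP-D3(BJ)/def2-SVP to M06-2X/6-311+G(d,p)//B3LYP-D3(BJ)/def2-SVP raises the barrier, counted from the separated molecules, by 2.3 kcal/mol.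

What of ωB97M-V/def2-TZVP? Computed on the same structures, the step shows a barrier that comes to 5.6 kcal/mol above the separated molecules, in electronic energy at ωB97M-V/def2-TZVP//B3LYP-D3(BJ)/def2-SVP in the gas phase. Beside it stands a reaction energy that comes to -89.9 kcal/mol between the separate, relaxed molecules of the two sides, in electronic energy at ωB97M-V/def2-TZVP//B3LYP-D3(BJ)/def2-SVP in the gas phase. In electronic energy in the gas phase, the change from B3LYP-D3(BJ)/def2-SVP to ωB97M-V/def2-TZVP//B3LYP-D3(BJ)/def2-SVP raises the barrier, counted from the separated molecules, by 2.9 kcal/mol.

That leaves ωB97X-D/def2-TZVP: what does it give? The saddle point carries a barrier that comes to 6.7 kcal/mol above the separated molecules, in electronic energy at ωB97X-D/def2-TZVP//B3LYP-D3(BJ)/def2-SVP in the gas phase. Across the step stands a reaction energy that comes to -89.8 kcal/mol between the separate, relaxed molecules of the two sides, in electronic energy at ωB97X-D/def2-TZVP//B3LYP-D3(BJ)/def2-SVP in the gas phase. In electronic energy in the gas phase, the change from B3LYP-D3(BJ)/def2-SVP to ωB97X-D/def2-TZVP//B3LYP-D3(BJ)/def2-SVP raises the barrier, counted from the separated molecules, by 4.0 kcal/mol.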